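A: The bonds to make and break are those of `CC[C@H:6]1[CH2:9][CH:5]=[N:2]1>>CC/[CH:6]=[N:2]\[CH:5]=[CH2:9]`. C9-C6 breaks, C9-C5 rises to a double bond, N2-C6 rises to a double bond, and C5-N2 drops to a single bond.

B: So the four-membered ring of the reactant is gone in the product?

A: Yes, the right-hand side is an open chain. C6 carries the ethyl group on both sides of the arrow. C9 is a ring methylene on the left and a methylene end on the right. N2 stands between C5 and C6 on both sides.

B: What do we call the step?

A: As drawn, from left to right, this step is a four-electron ring opening of a 1-azetine.

B: Then the open questions. How high does the saddle point stand above the reactant? From which minimum is that height counted, and what does a second starting point give? On the same geometries, what do other levels give? And what does a continuum solvent do to the number?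

A: Before any number, the convention. For the energies, the level is ωB97M-V/def2-TZVP//B3LYP-D3(BJ)/def2-SVP in the gas phase and the energies are given in electronic energy, unless something else is named; a barrier is counted from the reactant at its lowest located minimum.

B: So how high is it?

A: The calculation finds a barrier of 40.2 kcal/mol in electronic energy above the reactant at its lowest located minimum at ωB97M-V/def2-TZVP//B3LYP-D3(BJ)/def2-SVP in the gas phase.

B: And from the other starting point, the minimum that the path itself reaches on the reactant side?

A: From there the climb comes to a barrier of 40.0 kcal/mol in electronic energy above the minimum at the reactant end of the path at ωB97M-V/def2-TZVP//B3LYP-D3(BJ)/def2-SVP in the gas phase.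

B: Keep those geometries and change the level. What comes out?

A: With the saddle point and the minima on both sides kept as optimised at B3LYP-D3(BJ)/def2-SVP, the barrier in electronic energy above the reactant at its lowest located minimum in the gas phase comes to 37.0 kcal/mol at B3LYP-D3(BJ)/def2-SVP, 40.0 kcal/mol at M06-2X/def2-TZVP, 41.3 kcal/mol at ωB97X-D/6-311+G(d,p), 41.2 kcal/mol at ωB97X-D/def2-TZVP and 40.2 kcal/mol at ωB97M-V/def2-TZVP.

B: And against the level of the geometries themselves, one level at a time?

A: Start with one of the three: in electronic energy in the gas phase, the change from B3LYP-D3(BJ)/def2-SVP to M06-2X/def2-TZVP//B3LYP-D3(BJ)/def2-SVP raises the barrier, counted from the reactant at its lowest located minimum, by 3.0 kcal/mol. Next, in electronic energy in the gas phase, the change from B3LYP-D3(BJ)/def2-SVP to ωB97X-D/6-311+G(d,p)//B3LYP-D3(BJ)/def2-SVP raises the barrier, counted from the reactant at its lowest located minimum, by 4.2 kcal/mol. And the third: in electronic energy in the gas phase, the change from B3LYP-D3(BJ)/def2-SVP to ωB97X-D/def2-TZVP//B3LYP-D3(BJ)/def2-SVP raises the barrier, counted from the reactant at its lowest located minimum, by 4.2 kcal/mol.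

B: Last, the medium. What do the continuum models do to the barrier?

A: Two models of one solvent come next. Going from the gas phase to a conductor-like polarizable continuum model of acetonitrile at B3LYP-D3(BJ)/def2-SVP, in electronic energy, moves the barrier, counted from the reactant at its lowest located minimum, by 0.2 kcal/mol, which counts as about the same. Beside that, going from the gas phase to the SMD (solvation model based on density) continuum model of acetonitrile at B3LYP-D3(BJ)/def2-SVP, in electronic energy, raises the barrier, counted from the reactant at its lowest located minimum, by 1.1 kcal/mol.

B: And the second solvent, again with two models?

A: For that solvent, going from the gas phase to a conductor-like polarizable continuum model of toluene at B3LYP-D3(BJ)/def2-SVP, in electronic energy, moves the barrier, counted from the reactant at its lowest located minimum, by 0.1 kcal/mol, which counts as about the same. Beside that, going from the gas phase to the SMD (solvation model based on density) continuum model of toluene at B3LYP-D3(BJ)/def2-SVP, in electronic energy, moves the barrier, counted from the reactant at its lowest located minimum, by 0.9 kcal/mol, which counts as about the same.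

B: Where does the step lead, then?

A: The step shows a -2.0 kcal/mol reaction energy in electronic energy between the minima at the two ends of the path at ωB97M-V/def2-TZVP//B3LYP-D3(BJ)/def2-SVP in the gas phase. The calculation also finds a -6.4 kcal/mol reaction energy in electronic energy between the minima at the two ends of the path at B3LYP-D3(BJ)/def2-SVP in the gas phase.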